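Bonds to make and break in `C[CH:4](C)[C:8]1([Se@@:2](C)=[O:5])CCC1>>C[C:4](C)=[C:8]1CCC1.C[Se:2][OH:5]`: H4-O5 forms, while H4-C4 and C8-Se2 break. The step drawn here, read from left to right, is a selenoxide syn elimination. The reactant `C[CH:4](C)[C:8]1([Se@@:2](C)=[O:5])CCC1` has Se2 bonded to a methyl group, to C8, and to O5 through a drawn double bond, and selenium is drawn with a defined configuration. C8 is a member of a four-membered carbon ring, whose other three atoms are methylene carbons, and it also carries C4. C4 bears two methyl groups and H4, the one hydrogen on that carbon, which makes this substituent an isopropyl group. H4 passes from C4 to O5, and Se2 leaves C8. C4-C8 rises to a double bond. That gives the alkene `C[C:4](C)=[C:8]1CCC1`, with C4 and C8 as its alkene carbons. In the second product, `C[Se:2][OH:5]`, Se2 is bonded to the methyl group and to O5, O5 is bonded to the former H4, and the selenium-oxygen link is drawn as a single bond. Every structure stays as optimised in the gas phase; a solvent model changes the energy alone; every barrier here is an electronic energy at B3LYP-D3(BJ)/def2-SVP; as its zero a barrier has the reactant at its lowest located minimum. From a conductor-like polarizable continuum model of acetonitrile to the SMD (solvation model based on density) continuum model of acetonitrile this step's barrier goes from 21.0 kcal/mol to 20.6 kcal/mol: the change of model shifts the barrier by -0.4 kcal/mol. Among the steps counted for the class, 148 in all, this change of model moves the barrier by -0.4 kcal/mol in the median; -0.7 kcal/mol to -0.1 kcal/mol covers eight of ten steps; this step, itself not counted, lies within that span. Where a further step of this class comes in, to get the barrier in the SMD model of acetonitrile, take 0.4 kcal/mol off the one in the conductor-like model of acetonitrile, the margin being 0.3 kcal/mol (so far does the span reach from its median); no error of a continuum model is in that margin, only the spread of the shift; at 0.3 kcal/mol the margin is over half of the median's 0.4 kcal/mol: the rule says which way the barrier shifts rather than how far. For the step at hand, 21.0 kcal/mol less 0.4 kcal/mol gives 20.6 kcal/mol, the very value computed in the SMD model of acetonitrile, to the tenth; the barrier in the conductor-like model of acetonitrile, left as it is, lies 0.4 kcal/mol from the value computed in the SMD model of acetonitrile. On the same geometries the more reliable ωB97M-V/def2-TZVP puts this step's gas-phase barrier 8.0 kcal/mol higher than B3LYP-D3(BJ)/def2-SVP does.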